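`CC(C)/[CH:4]=[S+:2]/[O-:3].Brc1ccc([CH:5]=[CH2:7])cc1>>CC(C)[C@@H:4]1[S:2][O:3][C@@H:5](c2ccc(Br)cc2)[CH2:7]1`

`CC(C)/[CH:4]=[S+:2]/[O-:3].C1CC([CH:5]=[CH2:7])C1>>CC(C)[C@@H:4]1[S:2][O:3][C@@H:5](C2CCC2)[CH2:7]1`

The two reactions drawn here belong to one class: read from left to right, each is a 1,3-dipolar cycloaddition of a sulfine (a thiocarbonyl oxide) to an alkene.

The single change between the two structures is the group on C5 of the alkene. In the 4-bromophenyl member C5 carries a benzene ring with a bromine atom opposite the point of attachment; in the cyclobutyl member it carries a saturated ring of four carbon atoms, joined through one of them. Every other atom is common to both members. The sulfine is the same molecule in each: C4 bears an isopropyl group and one hydrogen and is doubly bonded to S2, which carries the positive formal charge, and S2 is bonded to O3, which carries the negative one. The alkene has C5 as its substituted carbon, bearing one hydrogen, and C7 as an unsubstituted methylene end. Two bonds form in each reaction: C4-C7 closes between the sulfine carbon and the methylene end, and O3-C5 closes between the sulfine oxygen and the substituted alkene carbon. C4-S2 drops to a single bond, and C7-C5 drops to a single bond. The changed group sits directly on a reacting atom, C5, at the carbon end of the new bond O3-C5. Each product is a neutral five-membered ring running C4, S2, O3, C5, C7, with sulfur and oxygen adjacent; the isopropyl group stands on C4, and the 4-bromophenyl or cyclobutyl group on C5. C4 and C5 are stereocentres in each product as drawn.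

The geometries come from B3LYP-D3(BJ)/def2-SVP for both levels; all barriers here are electronic energies in the gas phase; the zero of both barriers is the separated molecules; which barrier is the lower is said only for gaps over 1.0 kcal/mol.

The barriers at B3LYP/def2-SVP are 15.4 kcal/mol for the 4-bromophenyl member and 16.2 kcal/mol for the cyclobutyl member; with 0.8 kcal/mol between the two, the barriers are too close to call.

For the 4-bromophenyl member the barrier at B3LYP-D3(BJ)/def2-SVP is 6.0 kcal/mol, for the cyclobutyl member it is 7.3 kcal/mol; the 4-bromophenyl member's is the lower by 1.3 kcal/mol.

From B3LYP/def2-SVP to B3LYP-D3(BJ)/def2-SVP the 4-bromophenyl member's barrier moves by -9.4 kcal/mol and the cyclobutyl member's by -8.9 kcal/mol; with its sign, as the cyclobutyl member's barrier less the 4-bromophenyl member's, the gap reads +0.8 kcal/mol and then +1.3 kcal/mol: a move of 0.5 kcal/mol.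

For the 435 pairs counted in this class, which 354 reactions make up, the sizes of the moves have these medians: 10.2 kcal/mol for a barrier, 0.6 kcal/mol for a gap; for eight of ten gaps the move is 1.1 kcal/mol or less; of the 280 pairs whose gap is called at B3LYP/def2-SVP, the order at B3LYP-D3(BJ)/def2-SVP is the same in 250, the reverse in none and too close to call in 30; the count takes in this pair too.

As for a further pair of this class, what the gap is at B3LYP/def2-SVP serves as the estimate at B3LYP-D3(BJ)/def2-SVP, and eight of ten stay within 1.1 kcal/mol of that; a single barrier is another matter: its median move, 10.2 kcal/mol, is at least twice the gap's, 0.6 kcal/mol; how true either level is lies outside these numbers.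

The gap of this pair moves by 0.5 kcal/mol, which lies within the 1.1 kcal/mol that covers eight cases of ten; at B3LYP/def2-SVP the two are too close to call; at B3LYP-D3(BJ)/def2-SVP the 4-bromophenyl member has the lower barrier.

How often such an estimate holds was counted on some computed cases of the class; for further cases it may hold less often.

Each member's transition state is the exo one; the endo paths are not compared here. A basis as small as def2-SVP describes oxidised sulfur poorly. On the same geometries the more reliable ωB97M-V/def2-TZVP gives barriers of 17.6 kcal/mol for the 4-bromophenyl member and 18.2 kcal/mol for the cyclobutyl member.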